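The forecaster's first thought went to the reaction as drawn: `[CH2:5](CCCC)[c:6]1[nH]c2ccccc2n1.c1cc2c(cc1)C([N:2](C2=O)[O:3])=O>>c12n[c:6]([nH]c2cccc1)[CH:5]CCCC.[OH:3][N:2]1C(=O)c2ccccc2C1=O`. Read left to right, the step is a hydrogen atom transfer to the phthalimide N-oxyl radical. The forecaster was given the drawings, the changing bonds, the method and the questions, and no number. The forecaster pictured the oxyl as an electrophilic oxygen radical that would pull H5 away from C5.

Which atoms take part? C5 is the chain carbon bonded to the ring atom C6, and it carries H5. O3 is the radical oxygen on N2. C5-H5 breaks and H5-O3 forms.

How easily should C5 give up H5? The forecaster reasoned that the radical at C5 would spread into the carbon-nitrogen double bond and the fused ring, much like a benzylic radical. It thought the alkyl chain would add slight stabilisation at this secondary centre. The new oxygen-hydrogen bond should be only moderately strong, and the forecaster concluded that the step would be nearly balanced.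

What should the transition state look like? The forecaster argued that a nearly balanced transfer would have a central transition state. It assumed that a carbon-hydrogen bond would normally be the longer of the two. A central geometry should therefore leave C5-H5 somewhat longer than H5-O3.

What should the barrier be? The forecaster judged that delocalisation would be only partly developed at the transition state. It reasoned that the ring would have to align with the breaking bond, and that this would limit the benefit. It thought some attraction between the partners might be lost at the transition state, and that this would raise the barrier slightly.

How high is the barrier in the calculation? Counting starts at the two partners' complex, in gas-phase electronic energy. Behind both geometries and energies stands OrbMol v2, which is a neural network potential. The potential stands in for ωB97M-V with def2-TZVPD. Electronic energies were corrected by a small network trained on similar steps at the potential's target DFT level. This step has a 22.1 kcal/mol barrier. The blind guess of 13.0 kcal/mol for the barrier lay 9.1 kcal/mol too low. Just one starting arrangement and conformer of the partners was followed.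

What energy separates the two sides? The calculation places a 5.7 kcal/mol reaction energy between the path's two minima, with the products still together as one complex. At this level, and between these minima, the step is more uphill than the nearly balanced one that the forecaster expected.

What of the bonds next to the moving hydrogen? On the carbon side, the computed structures have C5-C6 measuring 1.50 Å at the path's reactant end, C5-C6 measuring 1.45 Å in the transition state and C5-C6 measuring 1.39 Å at the product end. On the oxygen side, they have an N2-O3 length of 1.25 Å in the path's first minimum, N2-O3 measuring 1.32 Å at the saddle and N2-O3 measuring 1.37 Å at the product end.

Where does H5 stand between its two partners? For the bond to oxygen, the optimised structures have H5-O3 at 0.97 Å at the path's end and H5-O3 measuring 1.23 Å in the transition structure. The forecast of 1.20 Å for H5-O3 ended up 0.03 Å too short. For the bond to carbon, the calculation yields C5-H5 at 1.10 Å at the path's reactant end and C5-H5 measuring 1.32 Å at the saddle point. The forecast of 1.30 Å for C5-H5 turned out 0.02 Å too short. Zero-point energy is not part of the electronic energies, and a hydrogen moves in this step.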